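As drawn in `O=[C:1]1[CH2:7][C:5](c2ccccc2Cl)=[CH:4][CH2:9][O:3]1>>O=[C:1]=[O:3].Clc1ccccc1[C:5](=[CH2:7])[CH:4]=[CH2:9]`, C5 bears a phenyl ring with chlorine on the carbon next to its point of attachment, C4 bears one hydrogen, C7 and C9 each bear two hydrogens, and C1 is the carbonyl carbon of an ester group whose second oxygen is O3.

The step drawn here, read from left to right, is a retro-hetero-Diels-Alder loss of carbon dioxide from a 3,6-dihydro-2-pyranone to a diene.

The reactant `O=[C:1]1[CH2:7][C:5](c2ccccc2Cl)=[CH:4][CH2:9][O:3]1` is a six-membered ring. Its ring atoms run in the order C1, C7, C5, C4, C9, O3, and the carbonyl oxygen on C1 stands outside the ring. The product side holds two separate molecules. One is carbon dioxide, `O=[C:1]=[O:3]`, built from C1, O3 and the carbonyl oxygen of the reactant. The other is the diene `[CH2:9]=[CH:4][C:5](=[CH2:7])c1ccccc1Cl`, an open chain of four carbons in the order C7, C5, C4, C9, with C7 and C9 as its methylene ends. Two bonds are gone from the reactant: C7-C1 breaks and C9-O3 breaks. On the product side, C7-C5 rises to a double bond, C4-C9 rises to a double bond, and O3-C1 rises to a double bond, while C5-C4 drops to a single bond.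

Each reaction energy is taken between the separate, relaxed molecules of the two sides; one set of geometries, optimised at B3LYP-D3(BJ)/def2-SVP, serves both levels; the comparison is of electronic energies in the gas phase. From B3LYP/def2-SVP to B3LYP-D3(BJ)/def2-SVP this step's reaction energy goes from -0.2 kcal/mol to 3.4 kcal/mol: the reaction energy shifts by +3.6 kcal/mol; so the reaction energy changes sign with the level. Among the 492 steps counted for this class, the median shift is +4.3 kcal/mol, with eight of ten between +3.6 kcal/mol and +5.9 kcal/mol; among those counted, this step lies at the lower end of that span. As to a further step of the class, add 4.3 kcal/mol to the value at B3LYP/def2-SVP, and the result estimates that step's reaction energy at B3LYP-D3(BJ)/def2-SVP, allowing 1.6 kcal/mol (how far that span reaches from its median); it is the shift's spread that the margin measures: how near either level comes to the true value is another matter. Worked on this step, -0.2 kcal/mol plus 4.3 kcal/mol makes 4.1 kcal/mol; at B3LYP-D3(BJ)/def2-SVP the calculation gives 3.4 kcal/mol, 0.7 kcal/mol away, inside the margin.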